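Start with the drawing, `C/[N:8]=[N+:4](\C)[N-:5]c1cccc(Cl)c1.Br[C:3]#[CH:2]>>C[N:8]1[N:4](C)[N:5](c2cccc(Cl)c2)[C:3](Br)=[CH:2]1`: a methyl group sits on N8, a second methyl group sits on the neighbouring N4, and a phenyl ring with a chlorine at its meta position sits on N5, while C3 carries a bromine and C2 a hydrogen. The first molecule is built on a chain of three nitrogen atoms with N4 in the middle. N8 and N4 are joined by a double bond, N4 carries the formal positive charge, and N5, at the other end of the chain, carries the formal negative charge. The second molecule is bromoacetylene, an alkyne with a triple bond between C2 and C3. Each end of the nitrogen chain takes one carbon of the alkyne. N8-C2 forms at the end with the methyl group, joining that nitrogen to the carbon with the hydrogen. N5-C3 forms at the end with the aryl ring, joining that nitrogen to the carbon with the bromine. N8-N4 drops to a single bond, and C2-C3 drops to a double bond. The new ring has five atoms, three nitrogens in a row and two carbons, and the formal charges of the chain are gone from it.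

This reaction's class has a card (a summary in numbers, counted over reactions of one class), which rests on 47 reactions of our own computing; each is, as drawn, a 1,3-dipolar cycloaddition of an azimine to an alkyne; they all pair an azimine that bears methyl groups on its middle nitrogen and one end nitrogen and a group on the other, with a terminal alkyne; the card takes, of each reaction, the path that bonds the substituted carbon of the alkyne to the end nitrogen of the dipole that bears no methyl group; each holds 15 to 19 non-hydrogen atoms in all. A barrier counts from the separated molecules; all energies are electronic, at ωB97M-V/def2-TZVP//B3LYP-D3(BJ)/def2-SVP in the gas phase. The card's barriers have a median of 15.1 kcal/mol; eight of ten lie between 11.3 kcal/mol and 17.7 kcal/mol. The card's test on itself: each member is left out in turn and given the median of the others; the mean absolute error is 2.4 kcal/mol, and 51% of the estimates lie within two kcal/mol. For this reaction, left out of the count, the card says 15.2 kcal/mol. This reaction's own calculation finds a barrier of 12.9 kcal/mol. Against the card's middle eight tenths this barrier lies inside the span. The estimate stands 2.3 kcal/mol too high, which is about as large as the 2.4 kcal/mol that the card errs by on the mean. At the saddle point, in eight of ten of the card's reactions N8-C2 measures between 1.96 Å and 2.06 Å; the card's estimate is 2.01 Å, the calculated length 2.06 Å; in eight of ten of the card's reactions N5-C3 measures between 2.24 Å and 2.46 Å; the card's estimate is 2.33 Å, the calculated length 2.27 Å. Which of the two forming bonds is the longer, the estimate has right: N5-C3.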